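`CC(=O)/[CH:4]=[N+:7](/C)[O-:1].N#C/[CH:6]=[CH:5]\C#N`

Let us start with what sits on the reacting atoms. C4 carries an acetyl group and one hydrogen, and it is double-bonded to N7. N7 bears a methyl group and O1, with a formal positive charge on N7 and a formal negative charge on O1. On the other molecule, C5 and C6 share a double bond, and each of them carries one hydrogen and one cyano group. Here is the whole step on the board: `CC(=O)/[CH:4]=[N+:7](/C)[O-:1].N#C/[CH:6]=[CH:5]\C#N>>CC(=O)[C@@H:4]1[N:7](C)[O:1][C@H:5](C#N)[C@@H:6]1C#N`.

The step drawn here, read from left to right, is a 1,3-dipolar cycloaddition of a nitrone to an alkene.

Reading the drawing, C4-C6 forms and O1-C5 forms. C4-N7 drops to a single bond, and so does C6-C5. A ring of five atoms closes through C4, N7, O1, C5 and C6.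

What would we look for before any calculation? The forecaster reasoned that the acetyl group should draw electron density from the dipole. It judged that both partners should be electron-poor. It reasoned that the main orbital interaction should run from the dipole to the alkene, but that the acetyl group should weaken it. The forecaster concluded that the barrier should sit above that of an unsubstituted nitrone with the same alkene. For the overall energy, the forecaster reasoned that forming the new ring should be strongly downhill. It expected the substituents to trim that gain somewhat.

Now we need a convention for the energies. The setting, unless another is named: electronic energy, ωB97M-V/def2-TZVP//B3LYP-D3(BJ)/def2-SVP, the gas phase, with a barrier measured from the separated molecules. This step's numbers are for its exo transition state, which lies above the endo one.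

For the saddle point of this step, the calculation arrives at a barrier of 11.2 kcal/mol at ωB97M-V/def2-TZVP//B3LYP-D3(BJ)/def2-SVP in the gas phase, in electronic energy, above the separated molecules. The blind forecast of 14.0 kcal/mol for the barrier in electronic energy above the separated molecules at ωB97M-V/def2-TZVP//B3LYP-D3(BJ)/def2-SVP in the gas phase came out 2.8 kcal/mol too high.

Next we keep the structures on the board and change the energy method. On the geometries optimised at B3LYP-D3(BJ)/def2-SVP, the saddle point's and those of the minima on both sides, the barrier in electronic energy above the separated molecules in the gas phase comes to 8.2 kcal/mol at B3LYP-D3(BJ)/def2-SVP, 12.2 kcal/mol at M06-2X/def2-TZVP, 9.1 kcal/mol at ωB97X-D/def2-SVP and 11.2 kcal/mol at ωB97M-V/def2-TZVP. Let us take the alternatives one at a time. Going from B3LYP-D3(BJ)/def2-SVP to M06-2X/def2-TZVP//B3LYP-D3(BJ)/def2-SVP, in electronic energy in the gas phase, raises the barrier, counted from the separated molecules, by 4.0 kcal/mol. Then we step across to the other one. Going from B3LYP-D3(BJ)/def2-SVP to ωB97X-D/def2-SVP//B3LYP-D3(BJ)/def2-SVP, in electronic energy in the gas phase, moves the barrier, counted from the separated molecules, by 0.9 kcal/mol: the two values count as about the same.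

Where does the step lead?

The step shows a reaction energy of -23.5 kcal/mol at ωB97M-V/def2-TZVP//B3LYP-D3(BJ)/def2-SVP in the gas phase, in electronic energy, between the separate, relaxed molecules of the two sides. The blind forecast of -27.0 kcal/mol for the reaction energy in electronic energy between the separate, relaxed molecules of the two sides at ωB97M-V/def2-TZVP//B3LYP-D3(BJ)/def2-SVP in the gas phase came out 3.5 kcal/mol too low. The path carries a reaction energy of -19.9 kcal/mol at ωB97M-V/def2-TZVP//B3LYP-D3(BJ)/def2-SVP in the gas phase, in electronic energy, between the minima at the two ends of the path. The calculation also reports a reaction energy of -9.7 kcal/mol at B3LYP-D3(BJ)/def2-SVP in the gas phase, in electronic energy, between the minima at the two ends of the path.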